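I take the step as drawn: `C/[C:9]([CH3:1])=[C:7](C)/[CH:3]=[N:4]/c1ccccc1>>C[C:9](=[CH2:1])/[C:7](C)=[CH:3]\[NH:4]c1ccccc1`. The forecaster reasoned that the imine nitrogen should accept a proton-like hydrogen more readily than a carbon would. I stop there and read the atoms one by one. C1 is a methyl carbon on C9 and it carries H1. C9 is double bonded to C7. C7 is joined to C3. C3 is double bonded to N4. N4 bears the phenyl group. C9 and C7 each carry one further methyl group. C3 carries one hydrogen. That is the left side, and I commit to that reading. On the right side the former H1 sits on N4. C1 is a methylene end on C9. Two bonds are drawn as changing at the hydrogen: H1-C1 breaks and H1-N4 forms. Along the chain, C1-C9 rises to a double bond and C7-C3 rises to a double bond. C9-C7 drops to a single bond and C3-N4 drops to a single bond. The phenyl group stays on N4 throughout.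

The step drawn here, read from left to right, is a [1,5] sigmatropic shift of hydrogen from a methyl group, cis to the imine carbon and facing the lone pair of nitrogen, to the nitrogen of a 1-azadiene, giving a dienamine.

Now I go back to the forecaster and follow it toward a barrier. The forecaster expected the phenyl group on nitrogen to help the developing enamine character. It expected the barrier to lie below that of an all-carbon analogue. It thought the methyl groups around the C9-C7 double bond should raise the reactant somewhat. The forecaster judged the conjugation of the reactant to be good. It reasoned that the product should gain only modest extra conjugation. The forecaster concluded that the step should be near thermoneutral. It guessed one figure for the barrier. The forecaster inferred that the transition state should be roughly symmetric in its bonding. It expected both partial bonds to be stretched by similar fractions of their normal lengths. It guessed one length for H1-C1 and one for H1-N4. It pictured the hydrogen roughly midway between the two termini. That picture should place the transition state centrally along the path.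

Now I leave the structures and turn to the calculation. Before any energy I fix the terms: energies are given in electronic energy at ωB97M-V/def2-TZVP//B3LYP-D3(BJ)/def2-SVP in the gas phase and a barrier is counted from the minimum at the reactant end of the path, unless something else is named. The calculation gives a barrier that comes to 28.0 kcal/mol above the minimum at the reactant end of the path, in electronic energy at ωB97M-V/def2-TZVP//B3LYP-D3(BJ)/def2-SVP in the gas phase. The blind forecast of 30.0 kcal/mol for the barrier in electronic energy above the minimum at the reactant end of the path at ωB97M-V/def2-TZVP//B3LYP-D3(BJ)/def2-SVP in the gas phase lies 2.0 kcal/mol over the calculated value and counts as a hit. The other energy I want is a reaction energy of 0.7 kcal/mol between the minima at the two ends of the path, in electronic energy at ωB97M-V/def2-TZVP//B3LYP-D3(BJ)/def2-SVP in the gas phase.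

Now the two bonds at the hydrogen. I begin with the breaking bond, at H1-C1 measuring 1.10 Å at the reactant end of the path. The optimised transition state has H1-C1 measuring 1.38 Å at the transition state. The forecast of 1.40 Å for H1-C1 is 0.02 Å longer than the calculated value and counts as a hit. The forming bond stands at H1-N4 measuring 1.33 Å. For this bond, the forecast of 1.30 Å for H1-N4 is 0.03 Å shorter than the calculated value and counts as a hit. The product end of the path then has H1-N4 measuring 1.01 Å at the product end of the path.

One more convention comes in front of the progress of the bonds: by bond order is meant the Wiberg bond order in the IAO basis, by charge the IAO charge, at B3LYP-D3(BJ)/def2-SVP. I set the pair at the hydrogen side by side, with a bond order of 0.45 for H1-C1 at the transition state and a bond order of 0.43 for H1-N4. In the chain, the two bonds drawn single on the left show a bond order of 1.33 for C1-C9 and a bond order of 1.35 for C7-C3. The two drawn double on the left show a bond order of 1.39 for C9-C7 and a bond order of 1.47 for C3-N4.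

Now I ask how much of the change each bond has made. H1-C1 has covered 53% of the way to its product bond order, and H1-N4 has covered 49% of the way to its product bond order. The two forming and breaking bonds have made 51% of their change in bond order on average. At the transition state, H1-C1 and H1-N4 are about equally far along. As for the path itself, the path runs in one stage. That leaves the position of the transition state: the blind forecast that the transition state would be central holds: the saddle point is central.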